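`N#C[C:7]([CH:2]=[CH2:4])=[CH2:5].O=[N+]([O-])[C:1]#[C:8]C(F)(F)F>>N#C[C:7]1=[CH:2][CH2:4][C:8](C(F)(F)F)=[C:1]([N+](=O)[O-])[CH2:5]1`

`C[C:7]([CH:2]=[CH2:4])=[CH2:5].O=[N+]([O-])[C:1]#[C:8]C(F)(F)F>>C[C:7]1=[CH:2][CH2:4][C:8](C(F)(F)F)=[C:1]([N+](=O)[O-])[CH2:5]1`

Each of the two reactions drawn here, read from left to right, is a Diels-Alder reaction with an alkyne as the dienophile.

In both the cyano member and the methyl member, the dienophile is the same alkyne: its carbons C1 and C8 are joined by a triple bond, C1 carries a nitro group and C8 a trifluoromethyl group. The other molecule in each member is a conjugated diene whose chain runs C5, C7, C2, C4, with double bonds C7-C5 and C4-C2 and a single bond C2-C7; C4 and C5 are its two methylene ends. Two bonds form, C4-C8 and C5-C1, and no bond breaks. C4-C2 and C7-C5 each drop to a single bond, C2-C7 rises to a double bond, and the triple bond C8-C1 becomes a double bond. The one group that is changed sits on C7: a cyano group in the cyano member, a methyl group in the methyl member. C7 forms no new bond to the alkyne; it stands next to C5, which does, and next to C2, which does not. Each product is a six-membered carbocycle containing C7, C2, C4, C8, C1 and C5, with its ring double bonds at C2-C7 and C8-C1 and methylene groups at C4 and C5. The nitro group stays on C1, the trifluoromethyl group on C8, and the cyano or methyl group on C7 of the ring.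

The two barriers have the same kind of zero: the separated molecules; two barriers that lie 1.0 kcal/mol or less apart count as too close to call; the numbers compared are barriers at B3LYP-D3(BJ)/def2-SVP in the gas phase; both kinds of energy rest on the geometries computed at B3LYP-D3(BJ)/def2-SVP, and the harmonic frequencies are computed there too; a free energy here means 298.15 K and an ideal gas at 1 atm for every molecule; two freely moving molecules have become one body at the saddle point, which trades translation and rotation for vibration, and the free energy counts this trade where the electronic energy does not.

The cyano member comes to a barrier of 5.9 kcal/mol in electronic energy, the methyl member to one of 2.8 kcal/mol; between the two lies a gap of 3.1 kcal/mol, the methyl member being the lower.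

In free energy one finds a barrier of 20.2 kcal/mol for the cyano member and of 16.4 kcal/mol for the methyl member; the methyl member's is the lower by 3.8 kcal/mol.

The barriers move by +14.3 kcal/mol for the cyano member and by +13.6 kcal/mol for the methyl member between electronic energy and free energy; taken as the methyl member's barrier less the cyano member's, the gap is -3.1 kcal/mol in electronic energy and -3.8 kcal/mol in free energy, a move of 0.7 kcal/mol.

Taking the counted pairs of the class together, 215 pairs of 239 reactions, the sizes of the moves have these medians: 12.5 kcal/mol for a barrier, 0.4 kcal/mol for a gap; for eight of ten gaps the move is 0.7 kcal/mol or less; the order that is called in electronic energy, in 138 pairs, stands in free energy in 126, is turned round in none and is too close to call in 12; this pair is among those counted.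

For a further pair of this class, the estimate of the gap in free energy is the gap in electronic energy, to within 0.7 kcal/mol in eight cases of ten; the barriers themselves move at least twice as far: 12.5 kcal/mol in the median against 0.4 kcal/mol; what is counted is what the change of the kind of energy does to a pair's gap, not the error of the harmonic treatment.

For this pair the gap's move is 0.7 kcal/mol: within the 0.7 kcal/mol that covers eight cases of ten; the order of the two holds, with the methyl member the lower in electronic energy as in free energy.

How often such an estimate holds was counted on some computed cases of the class; for further cases it may hold less often.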